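`[nH]1c2cc[cH:10][c:6]([c:12]2[cH:8]cc1=O)-[n:3]1[n:9]c[c:1]([c:7]1[CH2:4][O:5]C)C(N/C(N)=N\[H])=O`

The bond N3-C6 is the part that turns in this molecule: `[nH]1c2cc[cH:10][c:6]([c:12]2[cH:8]cc1=O)-[n:3]1[n:9]c[c:1]([c:7]1[CH2:4][O:5]C)C(N/C(N)=N\[H])=O`. It joins a five-membered ring, which holds the neighbouring nitrogens N3 and N9, to the benzene half of a fused pair of six-membered rings; the other half of that pair is a lactam. No bond forms or breaks: this is the passage of two linked aromatic rings through a common plane. The carbonyl on C1 leads through an amide nitrogen to a guanidine, and that chain sits well away from the axis. OrbMol v2 (a neural network potential) yielded coordinates and energies. Of the four atoms beside the axis, C7 bears a methylene carbon, N9 is bare, C12 belongs to a fused ring and C10 bears a hydrogen. The ether arm runs from C4 through O5 to a methyl group, and C4 also carries H4. H8 sits on the lactam carbon bonded to C12.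

The drawing leaves the shape open, and start and end look alike on paper. How far apart do the ring planes sit at rest? Which edges meet as the rings pass through the plane? Which contact is the tightest there? Does the ether arm stay still? What does the passage cost, and do the two minima come out level? The potential was fitted to ωB97M-V in def2-TZVPD.

Take the shape first. The angle between the two ring planes is about 65° in the first minimum, 10° at the saddle and about 60° in the second minimum. At the transition state C7 faces C10 and N9 faces C12. The torsion C7-N3-C6-C12 is 168° in the transition state. On the edge where C7 faces C10, the closest contact at the saddle point is H4···H10 at 1.80 Å. At the transition state, where N9 meets C12, N9···H8 is down to 2.09 Å. At the saddle point N3-C6 comes to 1.44 Å; it is 1.43 Å in the first minimum and 1.42 Å in the second minimum. At the transition state the angle N3-C6-C12 comes to 123°; it is 120° in the first minimum and 120° in the second minimum. A turn about C4-C7 comes with the motion: at the transition state the torsion O5-C4-C7-C1 comes to 107°.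

Now the energies. Gas-phase electronic energy is meant, counted from the first minimum. The turn passes through a saddle point 14.1 kcal/mol above the start. The barrier belongs to a single starting conformer. End minus start comes to 0.3 kcal/mol, and the two count as level. A second flat form, C7 beside C12, was left out.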